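The forecaster reasoned at first sight of `CC(=O)c1ccc([Se@:7]([CH2:1][CH3:5])=[O:3])cc1>>[CH2:5]=[CH2:1].CC(=O)c1ccc([Se:7][OH:3])cc1` that O3 was already held close to H5. It reasoned too that the C1-Se7 bond was long and weak. Reaching the transition state should then need little distortion and little bond disruption.

As drawn, from left to right, this step is a selenoxide syn elimination.

What do the structures show? On the left, Se7 carries O3, an ethyl chain attached through C1, and a benzene ring with an acetyl group para to selenium. C5 is the methyl end of that chain and bears H5. On the right, C5 and C1 are ethylene, and O3 joins Se7 to H5 on the aryl fragment. H5-O3 forms, while H5-C5 and C1-Se7 break. C5-C1 rises to a double bond, and Se7-O3 drops to a single bond.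

How high should the barrier be? The forecaster reasoned that the acetyl group should make O3 somewhat less basic and slow the transfer of H5. It reasoned that the same group should also weaken the C1-Se7 bond. Those two effects were expected to cancel largely. The forecaster assumed that H5 would be no especially acidic hydrogen and that plain ethylene would give no strong pull from the product side. The forecaster concluded that the barrier should sit near that of the same ethyl compound without the acetyl group.

What should the transition state look like? The forecaster pictured the H5-O3 and C1-Se7 bonds as moderately advanced, with neither clearly ahead. It concluded that the transition state should lie between reactant and product. It also guessed a length for each of these two bonds.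

The calculation now takes up the height of the step. Barriers are counted from the reactant at its lowest located minimum; unless something else is named they are given in electronic energy, in the gas phase, at ωB97M-V/def2-TZVP//B3LYP-D3(BJ)/def2-SVP. With the saddle point and the minima on both sides kept as optimised at B3LYP-D3(BJ)/def2-SVP, the barrier in electronic energy above the reactant at its lowest located minimum in the gas phase comes to 18.6 kcal/mol at B3LYP-D3(BJ)/def2-SVP, 24.8 kcal/mol at M06-2X/6-31G(d), 23.0 kcal/mol at PBE0-D3(BJ)/def2-TZVP, 24.3 kcal/mol at ωB97X-D/def2-SVP and 26.4 kcal/mol at ωB97M-V/def2-TZVP. The blind forecast of 20.0 kcal/mol for the barrier in electronic energy above the reactant at its lowest located minimum at ωB97M-V/def2-TZVP//B3LYP-D3(BJ)/def2-SVP in the gas phase lies 6.4 kcal/mol under the calculated value.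

The balance of the whole step comes out as a 5.1 kcal/mol reaction energy in electronic energy between the separate, relaxed molecules of the two sides at ωB97M-V/def2-TZVP//B3LYP-D3(BJ)/def2-SVP in the gas phase. Continuum media come next. Going from the gas phase to a conductor-like polarizable continuum model of toluene at B3LYP-D3(BJ)/def2-SVP, in electronic energy, raises the barrier, counted from the reactant at its lowest located minimum, by 1.4 kcal/mol. Going from the gas phase to a conductor-like polarizable continuum model of acetonitrile at B3LYP-D3(BJ)/def2-SVP, in electronic energy, raises the barrier, counted from the reactant at its lowest located minimum, by 2.6 kcal/mol.

Where does H5 stand at the saddle point? On the carbon side, the optimised structures have H5-C5 at 1.10 Å at the reactant end of the path and then H5-C5 at 1.31 Å at the transition state. On the oxygen side, the path ends with H5-O3 at 0.98 Å at the product end of the path, and the saddle point has H5-O3 at 1.32 Å at the transition state. The forecast of 1.30 Å for H5-O3 is 0.02 Å shorter than the calculated value and counts as a hit.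

And the bond to selenium? Here the path starts with C1-Se7 at 2.01 Å at the reactant end of the path and reaches C1-Se7 at 2.51 Å at the transition state. The forecast of 2.40 Å for C1-Se7 is 0.11 Å shorter than the calculated value and counts as a hit. The same saddle point has an angle H5-C5-C1-Se7 of -3° at the transition state.

How far have the bonds come? Bond orders answer this, and charges are IAO charges and bond orders are Wiberg bond orders in the IAO basis, at B3LYP-D3(BJ)/def2-SVP. The saddle point carries H5-O3 with a bond order of 0.38 at the transition state, H5-C5 with a bond order of 0.51 and C1-Se7 with a bond order of 0.43. Between the two carbons it has C5-C1 with a bond order of 1.37. The three forming and breaking bonds have made 47% of their change in bond order on average, and the calculation assigns a synchronicity of 0.98 at the transition state. The blind forecast that the transition state would be central holds: the transition state is central.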